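A sceptic begins with the drawing: `CC(=O)O/[C:6]([CH:2]=[CH2:5])=[CH:9]/[CH:3]=[C:7]=O>>CC(=O)O[C:6]1=[CH:2][CH2:5][C:7](=O)[CH:3]=[CH:9]1`. C6 carries the acetoxy group through its oxygen, and it also carries the vinyl group made of C2 and C5. C5 is the methylene end of that vinyl group. C6 is doubly bonded to C9, and C3 links C9 to C7, the ketene carbon with its oxygen. Comparing the two sides settles what must change. C7-C5 forms. C3-C9 and C6-C2 each rise to a double bond, while C7-C3, C9-C6 and C2-C5 each drop to a single bond. Six carbon atoms make up the ring of the product.

As drawn, from left to right, this step is a six-electron ring closure of a dienylketene to a cyclohexa-2,4-dienone.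

What has to be known? How high does the saddle point stand above the reactant, and how far does that number differ from level to level? The saddle point and the minima on both sides were optimised once, at B3LYP-D3(BJ)/def2-SVP in the gas phase. Each other level here is a single point on those structures.

Unless something else is named, an energy here is an electronic energy at B3LYP-D3(BJ)/def2-SVP in the gas phase, and a barrier is counted from the reactant at its lowest located minimum.

Where, then, does the saddle point stand on the structures as optimised? The calculation finds a 12.2 kcal/mol barrier in electronic energy above the reactant at its lowest located minimum at B3LYP-D3(BJ)/def2-SVP in the gas phase. Is that number tied to one basis set? Exchanging the basis set gives an 11.3 kcal/mol barrier in electronic energy above the reactant at its lowest located minimum at B3LYP-D3(BJ)/6-31G(d)//B3LYP-D3(BJ)/def2-SVP in the gas phase. Exchanging it once again yields a 13.4 kcal/mol barrier in electronic energy above the reactant at its lowest located minimum at B3LYP-D3(BJ)/def2-TZVP//B3LYP-D3(BJ)/def2-SVP in the gas phase. Keep that basis set and exchange the functional, and the calculation on the same geometries comes to a 14.7 kcal/mol barrier in electronic energy above the reactant at its lowest located minimum at ωB97M-V/def2-TZVP//B3LYP-D3(BJ)/def2-SVP in the gas phase.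

What of the far end of the step, the product set against the reactant? Between the two stands a reaction energy in electronic energy between the separate, relaxed molecules of the two sides at B3LYP-D3(BJ)/def2-SVP in the gas phase that comes to -25.7 kcal/mol. The first exchange of basis set yields a reaction energy in electronic energy between the separate, relaxed molecules of the two sides at B3LYP-D3(BJ)/6-31G(d)//B3LYP-D3(BJ)/def2-SVP in the gas phase that comes to -27.0 kcal/mol. The second brings a reaction energy in electronic energy between the separate, relaxed molecules of the two sides at B3LYP-D3(BJ)/def2-TZVP//B3LYP-D3(BJ)/def2-SVP in the gas phase that comes to -22.4 kcal/mol. The exchange of functional returns a reaction energy in electronic energy between the separate, relaxed molecules of the two sides at ωB97M-V/def2-TZVP//B3LYP-D3(BJ)/def2-SVP in the gas phase that comes to -26.3 kcal/mol.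

How far does each barrier stand from the one on the level of the geometry itself? Going from B3LYP-D3(BJ)/def2-SVP to B3LYP-D3(BJ)/6-31G(d)//B3LYP-D3(BJ)/def2-SVP, in electronic energy in the gas phase, moves the barrier, counted from the reactant at its lowest located minimum, by 0.9 kcal/mol, which counts as about the same. Next, going from B3LYP-D3(BJ)/def2-SVP to B3LYP-D3(BJ)/def2-TZVP//B3LYP-D3(BJ)/def2-SVP, in electronic energy in the gas phase, raises the barrier, counted from the reactant at its lowest located minimum, by 1.2 kcal/mol. Finally, going from B3LYP-D3(BJ)/def2-SVP to ωB97M-V/def2-TZVP//B3LYP-D3(BJ)/def2-SVP, in electronic energy in the gas phase, raises the barrier, counted from the reactant at its lowest located minimum, by 2.6 kcal/mol.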